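Two carbon-carbon bonds have to be made between the diene `C/[CH:4]=[CH:8]/[CH:2]=[CH2:6]` and the ketone `CC(C)C(=O)[CH:3]=[CH2:9]`, one from each diene end, C6 and C4, to one of the alkene carbons, C3 and C9. As drawn, no bond breaks outright: C6-C2, C8-C4 and C3-C9 each drop to a single bond, and C2-C8 rises to a double bond. The methyl group is on C4, and the carbonyl group is on C3.

The atoms can pair up in two ways. Either C6-C3 forms along with C4-C9, the meta connection, or C6-C9 forms along with C4-C3, the ortho connection. In the meta products, C9 stands between C3 and C4 in the new six-membered ring; in the ortho products, C3 and C4 are neighbours. Each connection has an exo and an endo form, giving four paths from the same two molecules. The exo meta path leads to `CC(C)C(=O)[C@H]1CC=C[C@H](C)C1`, the exo ortho path to `CC(C)C(=O)[C@@H]1CCC=C[C@H]1C`, the endo meta path to `CC(C)C(=O)[C@H]1CC=C[C@@H](C)C1` and the endo ortho path to `CC(C)C(=O)[C@H]1CCC=C[C@H]1C`. All four transition states have a ring of six reacting atoms, and in each the ketone's carbonyl group is s-cis to the reacting C3-C9 double bond.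

That leaves three questions for the bench chemist. How far has each new bond come at its transition state? How high is each barrier? Does the choice of connection or the choice of exo and endo separate the paths?

By bond order is meant the Wiberg bond order in the IAO basis, by charge the IAO charge, at B3LYP-D3(BJ)/def2-SVP. Take the exo meta path. Here C6-C3 has made 27% of its change in bond order at the transition state of the exo meta path, and C4-C9 has made 43% of its change in bond order. The level is ωB97M-V/def2-TZVP//B3LYP-D3(BJ)/def2-SVP in the gas phase, the energies are given in electronic energy and a barrier is counted from the separated molecules, unless something else is named. This path has a 16.3 kcal/mol barrier in electronic energy above the separated molecules at ωB97M-V/def2-TZVP//B3LYP-D3(BJ)/def2-SVP in the gas phase on the exo meta path. For the whole step it has a reaction energy on the exo meta path of -45.0 kcal/mol in electronic energy between the separate, relaxed molecules of the two sides at ωB97M-V/def2-TZVP//B3LYP-D3(BJ)/def2-SVP in the gas phase.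

Now the exo ortho path, with its other pairing of atoms. Here C6-C9 has made 49% of its change in bond order at the transition state of the exo ortho path, and C4-C3 has made 22% of its change in bond order. This path shows a 16.1 kcal/mol barrier in electronic energy above the separated molecules at ωB97M-V/def2-TZVP//B3LYP-D3(BJ)/def2-SVP in the gas phase on the exo ortho path. The whole step comes to a reaction energy on the exo ortho path of -45.9 kcal/mol in electronic energy between the separate, relaxed molecules of the two sides at ωB97M-V/def2-TZVP//B3LYP-D3(BJ)/def2-SVP in the gas phase.

On to the endo meta path. Here C6-C3 has made 26% of its change in bond order at the transition state of the endo meta path, and C4-C9 has made 45% of its change in bond order. This path has a 15.5 kcal/mol barrier in electronic energy above the separated molecules at ωB97M-V/def2-TZVP//B3LYP-D3(BJ)/def2-SVP in the gas phase on the endo meta path. The whole step comes to a reaction energy on the endo meta path of -45.3 kcal/mol in electronic energy between the separate, relaxed molecules of the two sides at ωB97M-V/def2-TZVP//B3LYP-D3(BJ)/def2-SVP in the gas phase.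

That leaves the endo ortho path. Here C6-C9 has made 49% of its change in bond order at the transition state of the endo ortho path, and C4-C3 has made 21% of its change in bond order. This path has a 15.0 kcal/mol barrier in electronic energy above the separated molecules at ωB97M-V/def2-TZVP//B3LYP-D3(BJ)/def2-SVP in the gas phase on the endo ortho path. For the whole step it shows a reaction energy on the endo ortho path of -44.4 kcal/mol in electronic energy between the separate, relaxed molecules of the two sides at ωB97M-V/def2-TZVP//B3LYP-D3(BJ)/def2-SVP in the gas phase.

Now for the verdict on the two endo paths. The barrier in electronic energy above the separated molecules at ωB97M-V/def2-TZVP//B3LYP-D3(BJ)/def2-SVP in the gas phase of the endo ortho path and that of the endo meta path lie 0.5 kcal/mol apart, which counts as about the same. The endo ortho path and the endo meta path lie too close to name a winner. The series as a whole has a range of 1.3 kcal/mol between the lowest and the highest value of the barrier in electronic energy above the separated molecules at ωB97M-V/def2-TZVP//B3LYP-D3(BJ)/def2-SVP in the gas phase in the series.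

What of exo against endo? On the meta connection, the barrier in electronic energy above the separated molecules at ωB97M-V/def2-TZVP//B3LYP-D3(BJ)/def2-SVP in the gas phase on the endo meta path, 15.5 kcal/mol, and that on the exo meta path, 16.3 kcal/mol, are about the same. On the ortho connection, the barrier in electronic energy above the separated molecules at ωB97M-V/def2-TZVP//B3LYP-D3(BJ)/def2-SVP in the gas phase on the endo ortho path, 15.0 kcal/mol, is lower than that on the exo ortho path, 16.1 kcal/mol. Across the fork, the barrier in electronic energy above the separated molecules at ωB97M-V/def2-TZVP//B3LYP-D3(BJ)/def2-SVP in the gas phase on the exo meta path, 16.3 kcal/mol, is higher than that on the endo ortho path, 15.0 kcal/mol.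

Where along the path do the four saddle points stand? The calculation answers plainly: the transition state is early in all four paths.

Which new bond has come further on each path? For the meta connection, at the transition state of the exo meta path, C6-C3 is less advanced than C4-C9, and at the transition state of the endo meta path, C4-C9 is further along than C6-C3. For the ortho connection, at the transition state of the exo ortho path, C4-C3 is less advanced than C6-C9, and C6-C9 is further along than C4-C3 at the transition state of the endo ortho path.

Finally, what do the two diene ends carry on the endo paths? The endo meta path shows a charge of -0.26 e on C6 at the transition state of the endo meta path and a charge of -0.08 e on C4. The endo ortho path shows a charge of -0.25 e on C6 at the transition state of the endo ortho path and a charge of -0.09 e on C4.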